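Notes to self on the dihydrogen loss from `C[C@H:5]1[N:6]([CH3:4])C1(C)C`. Start with what sits where. The ring has three members: N6, C5 and a carbon that carries two methyl groups. C5 carries one methyl group and the hydrogen H5. N6 carries the methyl carbon C4, and H4 is one of the hydrogens on C4. The labelled reaction is `CC1(C)[N:6]([CH3:4])[C@@H:5]1C>>CC1(C)[N+:6]([CH2-:4])=[C:5]1C.[H][H]`.

Reading off the bonds: C4-H4 breaks, C5-H5 breaks, and H5-H4 forms, which gives free dihydrogen `[H][H]`. In the drawing, C5-N6 rises to a double bond inside the small ring. The other product, `[CH2-:4][N+:6]1=[C:5](C)C1(C)C`, is drawn with a formal positive charge on N6 and a formal negative charge on the methylene carbon C4. The reacting atoms H4, C4, N6, C5 and H5 make a ring of five atoms at the transition state.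

Now the expectation from the structures alone. The forecaster reasoned that the product would be very costly, since a double bond would be forced into the small ring. It reasoned further that the separated charges would have only methyl groups around them and nothing to spread into. The forecaster concluded that the transition state should therefore lie close to the product. The forecaster argued that breaking two strong bonds to hydrogen in a tight arrangement should be expensive in itself, and that the cost of the product would come on top. On the sequence, the forecaster pictured H5 leaving as a hydride, pushed by the lone pair on nitrogen, and H4 leaving as a proton. It therefore expected C5-H5 to lengthen ahead of the making of H5-H4. The forecaster thought that the tight geometry would allow no intermediate, so the path should be one continuous stage.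

Conventions before any number: barriers are counted from the minimum at the reactant end of the path; unless something else is named they are given in electronic energy, in the gas phase, at B3LYP-D3(BJ)/def2-SVP. Also, charges are IAO charges and bond orders are Wiberg bond orders in the IAO basis.

Walking the path from the reactant end, the thing to watch is the pair of hydrogens and the two carbons that hold them. The calculation gives a point where at 26% of the stretch of the path in which the bonds change the electronic energy at B3LYP-D3(BJ)/def2-SVP in the gas phase is 70.3 kcal/mol above the minimum at the reactant end of the path, with H5-H4 at 1.14 Å (bond order 0.32), C4-H4 at 1.59 Å (0.59), C5-H5 at 1.47 Å (0.60).

Where is the top? According to the calculation, the transition state lies at 50% of the stretch of the path in which the bonds change. The climb comes out as a barrier of 79.3 kcal/mol in electronic energy above the minimum at the reactant end of the path at B3LYP-D3(BJ)/def2-SVP in the gas phase. Single points on the same geometries give a barrier of 88.3 kcal/mol in electronic energy above the minimum at the reactant end of the path at ωB97M-V/def2-TZVP//B3LYP-D3(BJ)/def2-SVP in the gas phase. On the height: the blind forecast of 115.0 kcal/mol for the barrier in electronic energy above the minimum at the reactant end of the path at B3LYP-D3(BJ)/def2-SVP in the gas phase came out 35.7 kcal/mol too high.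

How far have the three bonds come at the top? The calculation finds that H5-H4, C4-H4 and C5-H5 are about equally far along at the transition state. On the position: the blind forecast that the transition state would be late holds: judged by how far the bond changes have come, the transition state is late.

Next question for the sequence: where on the path do the changing bonds cross their midpoints? The calculation finds that C5-H5 is half changed at 34% of the stretch of the path in which the bonds change, and H5-H4 is half changed at 36% of that stretch. On the sequence: the blind forecast that C5-H5 would change before H5-H4 along the path does not hold: along the path C5-H5 and H5-H4 change together. On the shape of the path: the forecast that the path would run in one stage holds: along the path the bonds change in one stage.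

Last, look at the product end, at how much contact the dihydrogen unit still has with C4 and C5. The calculation shows that at 97% of the stretch of the path in which the bonds change the electronic energy at B3LYP-D3(BJ)/def2-SVP in the gas phase is 73.1 kcal/mol above the minimum at the reactant end of the path, with H5-H4 at 0.78 Å (bond order 0.92), C4-H4 at 2.39 Å (0.05), C5-H5 at 2.19 Å (0.06).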